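`C/[N:9]=[N+:4](\C)[N-:8]C(=O)C(F)(F)F.Cl[C:7]#[CH:6]>>C[N:9]1[N:4](C)[N:8](C(=O)C(F)(F)F)[CH:6]=[C:7]1Cl`

`CC(C)[N-:8]/[N+:4](C)=[N:9]/C.Cl[C:7]#[CH:6]>>CC(C)[N:8]1[N:4](C)[N:9](C)[C:7](Cl)=[CH:6]1`

The two reactions shown share their class: either one, taken from left to right as drawn, is a 1,3-dipolar cycloaddition of an azimine to an alkyne.

The two reactions differ in one group, the one on N8: a trifluoroacetyl group in the trifluoroacetyl member, an isopropyl group in the isopropyl member. On the left-hand side of each stand two separate molecules. One is the azimine, an open chain of three nitrogens, N9, N4 and N8, with a methyl group on N9 and another on N4, a double bond N9-N4, a positive charge on N4 and a negative charge on N8. The other is the alkyne, with chlorine on C7 and hydrogen on C6. On the right-hand side of each stands one molecule, a five-membered ring of N9, N4, N8, C6 and C7, with no formal charges. The bond changes are the same in both members. The right-hand side has two bonds that the left-hand side lacks: N9-C7 and N8-C6. No bond is gone as drawn. N9-N4 drops to a single bond, and C7-C6, a triple bond on the left, is a double bond on the right. The changed group stands directly on N8, one of the atoms whose bonds change: on the left at the charged end of the chain, on the right on the ring nitrogen bonded to C6.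

What is compared throughout is the electronic reaction energy in the gas phase; either member's reaction energy is a difference between the separate, relaxed molecules of the two sides: right-hand side less left-hand side; at neither level is a structure relaxed again: reactants and products stand as optimised at B3LYP-D3(BJ)/def2-SVP; lower means more negative or less positive, and a lower member is named only where the two differ by more than 1.0 kcal/mol.

The reaction energies at B3LYP-D3(BJ)/def2-SVP are -69.6 kcal/mol (the trifluoroacetyl member) and -61.6 kcal/mol (the isopropyl member), so that the trifluoroacetyl member lies 8.0 kcal/mol lower.

The trifluoroacetyl member has a reaction energy of -59.1 kcal/mol at B3LYP-D3(BJ)/def2-TZVP, the isopropyl member one of -53.5 kcal/mol; the two differ by 5.6 kcal/mol, with the trifluoroacetyl member the lower.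

The isopropyl member's reaction energy less the trifluoroacetyl member's equals the energy of an exchange on paper, in which the isopropyl member's reaction runs forwards and the trifluoroacetyl member's backwards.

The shifts from B3LYP-D3(BJ)/def2-SVP to B3LYP-D3(BJ)/def2-TZVP are +10.5 kcal/mol (the trifluoroacetyl member) and +8.1 kcal/mol (the isopropyl member); the difference was +8.0 kcal/mol and becomes +5.6 kcal/mol: a change of 2.4 kcal/mol.

The count for this class covers 570 pairs built from 377 reactions: signs aside, the median is 9.5 kcal/mol for a reaction energy's shift and 1.1 kcal/mol for a difference's change, and 1.8 kcal/mol bounds the change in eight pairs out of ten; for the 447 pairs that can be ranked at B3LYP-D3(BJ)/def2-SVP, the ranking at B3LYP-D3(BJ)/def2-TZVP is the same in 411, reversed in none and too close to call in 36; that count includes this pair.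

On a further pair from this class, the difference at B3LYP-D3(BJ)/def2-TZVP can be put equal to the one at B3LYP-D3(BJ)/def2-SVP, a rule that is off by 1.8 kcal/mol or less eight times out of ten; in 411 of the 447 ranked pairs the lower member stays the same; the 1.1 kcal/mol of a difference compares with 9.5 kcal/mol for a reaction energy on its own: at least double; agreement between the two settings is counted; the accuracy of either level is a separate matter.

The rule, applied to this pair, misses by 2.4 kcal/mol, outside the 1.8 kcal/mol allowed; at B3LYP-D3(BJ)/def2-SVP as at B3LYP-D3(BJ)/def2-TZVP, the lower reaction energy belongs to the trifluoroacetyl member.

How often such an estimate holds was counted on some computed cases of the class; for further cases it may hold less often.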